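At the reactant end of the path stand the two molecules on the left of this scheme: `[CH2:9]=[NH+:1][CH2-:4].CCC/[CH:6]=[CH:2]/C>>CCC[C@H:6]1[CH2:4][NH:1][CH2:9][C@@H:2]1C`. As drawn, from left to right, this step is a 1,3-dipolar cycloaddition of an azomethine ylide to an alkene. The azomethine ylide `[CH2:9]=[NH+:1][CH2-:4]` is a chain of three heavy atoms. N1 stands in the middle, bears one hydrogen and the formal positive charge, and is joined to C9 by a double bond and to C4 by a single bond; C4 bears the formal negative charge. The alkene `C/[CH:2]=[CH:6]/CCC` has its double bond between C2 and C6, with a methyl group on C2 and a propyl group on C6, trans to each other as drawn.

The labels say which carbons meet. Two bonds form, C9-C2 and C4-C6, and each of the two drawn double bonds, C9-N1 and C2-C6, drops to a single bond. The product `CCC[C@H:6]1[CH2:4][NH:1][CH2:9][C@@H:2]1C` is a ring of five atoms, in the sequence N1, C4, C6, C2, C9, with N1 neutral and still bearing its hydrogen, and with C2 and C6 as the two stereocentres drawn. The case discussed here runs through the exo transition state, in which the reacting atoms form a ring of five atoms; the reference group for that word is the methyl group on C2.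

What the drawing leaves open is the energy along this path and the place of the transition state on it. The two new bonds can be followed in lengths and in bond orders, and by bond order is meant the Wiberg bond order in the IAO basis. Energies enter as well, and unless something else is named, an energy here is an electronic energy at B3LYP-D3(BJ)/def2-SVP in the gas phase and a barrier is counted from the complex of the two partners. Take C9 with C2 and C4 with C6, the pairs that are to be joined: once 26% of the stretch of the path in which the bonds change lies behind, the electronic energy at B3LYP-D3(BJ)/def2-SVP in the gas phase has come to 4.0 kcal/mol above the complex of the two partners; C9-C2 measures 2.61 Å (bond order 0.17), C4-C6 measures 2.56 Å (0.18).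

Where does the transition state lie? The transition state lies at 35% of the stretch of the path in which the bonds change. How high does it stand? The calculation gives a barrier of 4.5 kcal/mol at B3LYP-D3(BJ)/def2-SVP in the gas phase, in electronic energy, above the complex of the two partners. Beside it stands a barrier of 5.9 kcal/mol at ωB97M-V/def2-TZVP//B3LYP-D3(BJ)/def2-SVP in the gas phase, in electronic energy, above the complex of the two partners. Is this transition state early or late? Early or late is judged here by the bond orders: on average the two forming bonds have come 24% of their way at the transition state (early under 40%, late over 60%), which makes it early; the place on the way, in per cent of the stretch, is a second measure. Along the path the bonds change in one stage.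

Return to C9-C2 and C4-C6: once 100% of the stretch of the path in which the bonds change lies behind, the electronic energy at B3LYP-D3(BJ)/def2-SVP in the gas phase has come to 48.3 kcal/mol below the complex of the two partners; C9-C2 measures 1.72 Å (bond order 0.92), C4-C6 measures 1.68 Å (0.93). From the point at 100% of that stretch the energy has 11.7 kcal/mol yet to fall to the minimum at the product end of the path. The calculation arrives at a -60.0 kcal/mol reaction energy at B3LYP-D3(BJ)/def2-SVP in the gas phase, in electronic energy, between the minima at the two ends of the path. With the geometries unchanged, a better level, ωB97M-V/def2-TZVP, gives this step a reaction energy of -68.0 kcal/mol.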